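`[CH:1]1=[CH:8][CH2:2][S:9][CH:6]=[CH:5]1`

The six-membered ring of the reactant holds one sulfur atom, S9, bonded on one side to the saturated methylene carbon C2 and on the other to the alkene carbon C6. Next to C2 stands C8, one end of the C8-C1 double bond, and C6 belongs to the C5-C6 double bond. The single bond C1-C5 joins these two double bonds, so the ring has a diene unit closed through sulfur and one methylene group. The reaction as drawn is `[CH:1]1=[CH:8][CH2:2][S:9][CH:6]=[CH:5]1>>[CH:1](/[CH:8]=[CH2:2])=[CH:5]/[CH:6]=[S:9]`. Reading the drawing, S9-C2 breaks; S9-C6, C2-C8 and C1-C5 each rise to a double bond; C8-C1 and C5-C6 each drop to a single bond. The step drawn here, read from left to right, is a six-electron ring opening of a 2H-thiopyran, in which the bond from sulfur to the saturated ring carbon breaks, to an open-chain thiocarbonyl compound with a cis middle double bond.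

From the structures one would expect a carbon-sulfur single bond to be traded for a carbon-sulfur pi bond. The forecaster reasoned that poor overlap with the larger sulfur orbitals would keep this pi bond weak. It judged that the gain in conjugation would not pay for the trade. The forecaster concluded that the open chain should lie above the ring. It thought the long, polarizable carbon-sulfur bond would soften the transition state, while it also reasoned that the uphill energy balance would push that point later and higher.

Unless the sentence names something else, read every energy as electronic energy at ωB97M-V/def2-TZVP on geometries from B3LYP-D3(BJ)/def2-SVP in the gas phase and every barrier as measured from the reactant at its lowest located minimum. The calculation gives the ring opening a 31.9 kcal/mol barrier above the reactant at its lowest located minimum, in electronic energy at ωB97M-V/def2-TZVP//B3LYP-D3(BJ)/def2-SVP in the gas phase. The blind forecast of 32.0 kcal/mol for the barrier in electronic energy above the reactant at its lowest located minimum at ωB97M-V/def2-TZVP//B3LYP-D3(BJ)/def2-SVP in the gas phase turned out 0.1 kcal/mol too high, which counts as a hit.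

This is one number among several for the same saddle point. The first correction brings in the vibrations and yields a 30.6 kcal/mol barrier above the reactant at its lowest located minimum, in electronic energy with zero-point energy at ωB97M-V/def2-TZVP//B3LYP-D3(BJ)/def2-SVP in the gas phase. The next kind of energy gives a 30.6 kcal/mol barrier above the reactant at its lowest located minimum, in enthalpy at ωB97M-V/def2-TZVP//B3LYP-D3(BJ)/def2-SVP in the gas phase. The free energy of activation is the difference in free energy between the transition state and the reactant, the quantity that enters the rate of a step. Its plainest form comes to a 30.5 kcal/mol barrier above the reactant at its lowest located minimum, in free energy (harmonic, 1 atm) at ωB97M-V/def2-TZVP//B3LYP-D3(BJ)/def2-SVP in the gas phase. A different treatment of the low modes brings a 30.5 kcal/mol barrier above the reactant at its lowest located minimum, in free energy (low modes after Grimme, 1 atm) at ωB97M-V/def2-TZVP//B3LYP-D3(BJ)/def2-SVP in the gas phase. A change of standard state brings a 30.5 kcal/mol barrier above the reactant at its lowest located minimum, in free energy (harmonic, 1 M) at ωB97M-V/def2-TZVP//B3LYP-D3(BJ)/def2-SVP in the gas phase. Both changes at once give a 30.5 kcal/mol barrier above the reactant at its lowest located minimum, in free energy (low modes after Grimme, 1 M) at ωB97M-V/def2-TZVP//B3LYP-D3(BJ)/def2-SVP in the gas phase.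

The count can also start elsewhere. Starting from the path's own end gives a 31.9 kcal/mol barrier above the minimum at the reactant end of the path, in electronic energy at ωB97M-V/def2-TZVP//B3LYP-D3(BJ)/def2-SVP in the gas phase.

The step leads to the open chain. The path has a reaction energy of 27.3 kcal/mol between the minima at the two ends of the path, in electronic energy at ωB97M-V/def2-TZVP//B3LYP-D3(BJ)/def2-SVP in the gas phase. The same path shows a reaction energy of 20.0 kcal/mol between the minima at the two ends of the path, in electronic energy at B3LYP-D3(BJ)/def2-SVP in the gas phase. The step also has a reaction energy of 18.2 kcal/mol between the reactant and the product, each at its lowest located minimum, in electronic energy at ωB97M-V/def2-TZVP//B3LYP-D3(BJ)/def2-SVP in the gas phase. The blind forecast of 11.0 kcal/mol for the reaction energy in electronic energy between the reactant and the product, each at its lowest located minimum at ωB97M-V/def2-TZVP//B3LYP-D3(BJ)/def2-SVP in the gas phase turned out 7.2 kcal/mol too low.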